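`FC(F)[CH2:1][OH:6].CC/[CH:7]=[N:4]/C`

The bonds to make and break are H1-C7, H6-N4, H1-C1 and O6-H6, all in `FC(F)[CH2:1][OH:6].CC/[CH:7]=[N:4]/C>>FC(F)[CH:1]=[O:6].CC[CH2:7][NH:4]C`. The step drawn here, read from left to right, is an uncatalysed transfer of two hydrogens from an alcohol to an imine. Left side, for my own reference: the alcohol `[OH:6][CH2:1]C(F)F` and the imine `CC/[CH:7]=[N:4]/C`. In the alcohol, C1 carries O6, H1, a second hydrogen and a difluoromethyl group, and O6 carries H6. In the imine, C7 is double-bonded to N4 and also carries an ethyl group and one hydrogen, while N4 carries a methyl group. Right side: the aldehyde `[O:6]=[CH:1]C(F)F` and the amine `CC[CH2:7][NH:4]C`. H1 passes from C1 to C7, with H1-C7 as a new bond and H1-C1 lost. H6 passes from O6 to N4, with H6-N4 as a new bond and O6-H6 lost. C1-O6 rises to a double bond, the carbonyl of the aldehyde. C7-N4 drops to a single bond: C7 ends up as a methylene carbon joined to the ethyl group and N4, and N4 as an amine nitrogen bearing the former H6. Electronic energies in the gas phase are used throughout; each reaction energy is taken between the separate, relaxed molecules of the two sides; the geometries come from B3LYP-D3(BJ)/def2-SVP and stay the same at both levels. This step's reaction energy is 4.2 kcal/mol at B3LYP-D3(BJ)/def2-SVP and 5.3 kcal/mol at ωB97M-V/def2-TZVP; that is a shift of +1.1 kcal/mol. Within the class, over 188 counted steps, the same change of level shifts the reaction energy by +1.7 kcal/mol in the median, by +0.2 kcal/mol to +2.8 kcal/mol in eight of ten; this step is among those counted and lies inside that span. On a further step of the class, add 1.7 kcal/mol to its reaction energy at B3LYP-D3(BJ)/def2-SVP to estimate the one at ωB97M-V/def2-TZVP, usually to within 1.5 kcal/mol (how far that span reaches from its median); the margin is on the shift between the two levels alone, not on how accurate either level is; 1.5 kcal/mol of margin on a median of 1.7 kcal/mol is more than half: what carries to a further step is the direction of the shift more than its size. This step by the rule: 4.2 kcal/mol plus 1.7 kcal/mol comes to 5.9 kcal/mol, where ωB97M-V/def2-TZVP gives 5.3 kcal/mol; the difference, 0.6 kcal/mol, is inside the margin; taken over unchanged, the value at B3LYP-D3(BJ)/def2-SVP would lie 1.1 kcal/mol from the one at ωB97M-V/def2-TZVP.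

How often such an estimate holds was counted on some computed cases of the class; for further cases it may hold less often.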